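The bonds to account for in `CC(C)(C)[C:3]#[CH:1].C[B:4](Cl)[Cl:2]>>CC(C)(C)/[C:3](=[CH:1]/[Cl:2])[B:4](C)Cl` are C3-B4 and C1-Cl2, which form, and B4-Cl2, which breaks. As drawn, from left to right, this step is a haloboration of an alkyne, boron and the halogen adding to one side over four centres. Partner A is `[CH:1]#[C:3]C(C)(C)C`, which bears C1 and C3, and partner B is `C[B:4](Cl)[Cl:2]`, which bears Cl2 and B4. C3 carries the tert-butyl group, and C1, the terminal carbon, carries a hydrogen. B4 carries a methyl group and two chlorine atoms; one of them, Cl2, ends up on C1, and the other stays on boron. In the product, C3 holds boron and the tert-butyl group, C1 holds Cl2 and the hydrogen, and the triple bond C3-C1 has become a double bond.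

Does boron reach C3 in the same event as chlorine reaches C1, or does one contact run ahead of the other? How much of the bond from boron to Cl2 is gone at the saddle point? Which partner supplies electrons, and what does each pay in distortion?

The saddle point carries a single imaginary frequency of 238i cm-1. Its geometry has 1.73 Å for C3-B4 and 2.44 Å for C1-Cl2 and 1.97 Å for B4-Cl2 at the transition state. For comparison, the boron-chlorine bond begins the path with a B4-Cl2 distance of 1.77 Å at the reactant end of the path, and the product end has a C3-B4 distance of 1.57 Å at the product end of the path and a C1-Cl2 distance of 1.76 Å.

How far has each bond come? Bond orders are Wiberg bond orders in the IAO basis and charges are IAO charges, at B3LYP-D3(BJ)/def2-SVP. C3-B4 stands at 64% of its change in bond order at the transition state, C1-Cl2 stands at 23% of its change in bond order, and B4-Cl2 stands at 37% of its change in bond order. The two alkyne carbons show a bond order of 2.20 for C3-C1. Viewed over the whole path, along the path C3-B4 changes before C1-Cl2, and along the path C1-Cl2 and B4-Cl2 change together. Along the path the bonds change in one stage, and this is a central transition state.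

How high is the climb to this point? Unless something else is named, barriers are counted from the complex of the two partners and given in enthalpy, in the gas phase, at ωB97X-D/def2-SVP//B3LYP-D3(BJ)/def2-SVP. The calculation gives a barrier of 22.2 kcal/mol at ωB97X-D/def2-SVP//B3LYP-D3(BJ)/def2-SVP in the gas phase, in enthalpy, above the complex of the two partners.

Which partner supplies the electrons on the way up? In the calculation, partner A has given up 0.30 e of charge at the transition state, and the gap from the HOMO of partner A to the LUMO of partner B at B3LYP-D3(BJ)/def2-SVP, 6.1 eV, is smaller than the gap from the HOMO of partner B to the LUMO of partner A at B3LYP-D3(BJ)/def2-SVP, 9.8 eV.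

What does it cost to bend each partner into shape, and what do the distorted partners recover from each other? The 17.4 kcal/mol of electronic energy to distort partner A, the 30.3 kcal/mol of electronic energy to distort partner B and the electronic interaction energy of -32.3 kcal/mol between them add up to the barrier of 15.4 kcal/mol in electronic energy above the separated molecules at B3LYP-D3(BJ)/def2-SVP in the gas phase.

Where does the step end? The path closes with a reaction energy of -8.8 kcal/mol at ωB97X-D/def2-SVP//B3LYP-D3(BJ)/def2-SVP in the gas phase, in enthalpy, between the minima at the two ends of the path.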